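An acetyl group and an isobutyl group sit on the same ketene carbon in `CC(C)C[C:1]([C:2](C)=[O:8])=[C:4]=[O:7]`, and a methyl group and a hydrogen sit on the two ends of the triple bond in `C[C:6]#[CH:3]`; the reaction as drawn is `CC(C)C[C:1]([C:2](C)=[O:8])=[C:4]=[O:7].C[C:6]#[CH:3]>>CC(C)C[c:1]1[c:2](C)[o:8][cH:3][c:6](C)[c:4]1=[O:7]`. The step drawn here, read from left to right, is a [4+2] cycloaddition of an alpha-oxoketene with an alkyne to a 4H-pyran-4-one.

In the oxoketene, C1 is the substituted end of the ketene unit: it carries the isobutyl group through a methylene carbon, is double-bonded to C4 and is single-bonded to C2. C4 is the central ketene carbon, bound to C1 and to O7 by double bonds and bearing no other substituent. C2 is the acetyl carbonyl carbon; it carries a methyl group and is double-bonded to O8. The four atoms O8, C2, C1 and C4 make up a chain with a double bond at each end and a single bond in the middle. In the alkyne, C3-C6 is the triple bond; C3 is the terminal carbon and bears the hydrogen, and C6 bears the methyl group.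

The two ends of the chain, O8 and C4, are the atoms that meet the alkyne. Two bonds form: O8-C3 joins the acetyl oxygen to the terminal alkyne carbon, and C4-C6 joins the central ketene carbon to the methyl-bearing alkyne carbon. Within the chain, O8-C2 drops to a single bond, C1-C4 drops to a single bond, and C2-C1 rises to a double bond. C3-C6 passes from a triple bond to a double bond. The product holds a new six-membered ring with O8 as its one ring oxygen; C3 bears its hydrogen, C6 its methyl group, and C4 is a ring carbonyl carbon with O7 outside the ring.

Gas phase, electronic energies, barriers from the separated molecules; the geometries come from B3LYP-D3(BJ)/def2-SVP. The barrier of this step: 20.0 kcal/mol at B3LYP-D3(BJ)/def2-SVP; 23.7 kcal/mol at B3LYP-D3(BJ)/def2-TZVP; the move, +3.7 kcal/mol. In its class, 47 steps computed alike, the same change comes to +3.4 kcal/mol in the median and to between +2.9 kcal/mol and +4.1 kcal/mol in eight of ten: this step lies inside that span. In eight of ten or more of these steps the class's median, added to the barrier at B3LYP-D3(BJ)/def2-SVP, gave the barrier at B3LYP-D3(BJ)/def2-TZVP to within 0.7 kcal/mol: on a next step of the class computed alike allow for that much. Held against this step: the sum, 23.4 kcal/mol, lies 0.3 kcal/mol from the barrier at B3LYP-D3(BJ)/def2-TZVP, 23.7 kcal/mol: inside the allowance.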